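A: Start with `[H]/[N:4]=[CH:3]/OCCO`. C3 carries the hydrogen H3, an oxygen that leads into a hydroxyethyl chain, and the double bond to N4. N4 itself bears one hydrogen.

B: And the product?

A: `OCC[O+]=[C-:3][NH2:4]`. The former H3 now stands on N4, which has two hydrogens, and C3 is left with only two neighbours, the nitrogen and the oxygen. It is drawn with a negative formal charge on C3 and a positive one on the oxygen.

B: So the bookkeeping is short. C3-H3 breaks, N4-H3 forms, C3-N4 drops to a single bond, and the bond from C3 to the oxygen rises to a double bond as drawn.

A: Yes. H3, C3 and N4 are the reacting atoms, and at the transition state they form a ring of three atoms.

B: What would one say from the drawings alone?

A: A forecaster who saw only the structures reasoned that the product is a divalent carbon supported by its two heteroatom neighbours. It reasoned that such a species should still lie well above the reactant, so the step should cost a great deal of energy. The forecaster argued that the hydrogen shift seen from the product side would need little reorganisation. It concluded that the transition state seen from the reactant side should therefore be late.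

B: And the sequence of the two bonds to hydrogen?

A: The forecaster pictured C3-H3 weakening through much of the path, and it expected N4-H3 to gain its strength afterwards. It also thought that one hydrogen moving between neighbouring atoms would find no resting point, so the path should run in one stage. For the height, the forecaster assumed that the reaction energy and a further migration cost on top of it would make up the barrier.

B: Then conventions, before any value.

A: For the energies, the level is B3LYP-D3(BJ)/def2-SVP in the gas phase and the energies are given in electronic energy, unless something else is named; a barrier is counted from the minimum at the reactant end of the path. For the bonds, bond orders are Wiberg bond orders in the IAO basis and charges are IAO charges.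

B: Where does H3 stand near the start of the stretch?

A: Look at its two distances: at 7% of the stretch of the path in which the bonds change the electronic energy at B3LYP-D3(BJ)/def2-SVP in the gas phase is 65.5 kcal/mol above the minimum at the reactant end of the path, with N4-H3 at 1.58 Å (bond order 0.09), C3-H3 at 1.17 Å (0.84).

B: Next I want the top of the path. How high is it?

A: The path's own summit is an 84.6 kcal/mol barrier in electronic energy above the minimum at the reactant end of the path at B3LYP-D3(BJ)/def2-SVP in the gas phase. A single-point energy on the same geometries gives an 82.3 kcal/mol barrier in electronic energy above the minimum at the reactant end of the path at ωB97M-V/def2-TZVP//B3LYP-D3(BJ)/def2-SVP in the gas phase.

B: Against the height proposed from the drawings?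

A: The blind forecast of 62.0 kcal/mol for the barrier in electronic energy above the minimum at the reactant end of the path at B3LYP-D3(BJ)/def2-SVP in the gas phase was 22.6 kcal/mol too low.

B: Where on the stretch does that summit lie?

A: By position, the transition state lies at 47% of the stretch of the path in which the bonds change. On the character of the saddle point, the blind forecast that the transition state would be late does not hold: judged by how far the bond changes have come, the transition state is central.

B: Now the two bonds to H3, each by its midpoint.

A: C3-H3 reaches half of its change at 49% of the stretch of the path in which the bonds change. N4-H3 reaches half of its change at 49% of that stretch.

B: What of the sequence, then?

A: The blind forecast that C3-H3 would change before N4-H3 along the path stays open: the calculation does not settle it.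

B: Show me H3 close to the product end.

A: Watch the same two distances again: at 91% of the stretch of the path in which the bonds change the electronic energy at B3LYP-D3(BJ)/def2-SVP in the gas phase is 69.5 kcal/mol above the minimum at the reactant end of the path, with N4-H3 at 1.08 Å (bond order 0.77), C3-H3 at 1.57 Å (0.13).

B: Does any resting point appear between the ends?

A: Concerning the shape of the path, the blind forecast that the path would run in one stage holds: the path has a single stage.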